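Bonds to make and break, read by their labels off this drawing: `C[C:3](C)=[S+:8][O-:5].O=[N+]([O-])c1ccc([C:6]#[CH:7])cc1>>C[C:3]1(C)[S:8][O:5][C:6](c2ccc([N+](=O)[O-])cc2)=[CH:7]1`. As drawn, from left to right, this step is a 1,3-dipolar cycloaddition of a sulfine (a thiocarbonyl oxide) to an alkyne.

Two bonds form: C3-C7 and O5-C6. No bond is lost outright; the old bonds that change do so in their drawn multiplicity. The left-hand partner, `C[C:3](C)=[S+:8][O-:5]`, is the sulfine: C3 carries two methyl groups and a double bond to S8, S8 carries a formal positive charge and a single bond to O5, and O5 carries a formal negative charge. The right-hand partner, `[CH:7]#[C:6]c1ccc([N+](=O)[O-])cc1`, has C6 joined to C7 by a triple bond. C7 bears one hydrogen. C6 bears a benzene ring, and a nitro group stands para to C6 on that ring. The product is `C[C:3]1(C)[CH:7]=[C:6](c2ccc([N+](=O)[O-])cc2)[O:5][S:8]1`, and its new ring has five atoms: C3, S8, O5, C6 and C7. C3-S8 drops to a single bond. C7-C6 is drawn triple on the left and double on the right. S8 and O5 carry no formal charge in the product, where S8 has single bonds to C3 and O5. At C3, four single bonds now stand: two to the methyl groups, one to S8, one to C7. C6 holds the benzene ring, O5 and the double bond to C7, and C7 holds its hydrogen and the new bond to C3.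

Only the level of the energy changes: the geometries are those of B3LYP-D3(BJ)/def2-SVP; the energies are electronic, in the gas phase; a reaction energy is the difference between the separate, relaxed molecules of the two sides. The reaction energy of this step is -53.1 kcal/mol at B3LYP/def2-SVP, -60.3 kcal/mol at B3LYP-D3(BJ)/def2-SVP: a shift of -7.2 kcal/mol. Within the class, over 679 counted steps, the shift has a median of -8.7 kcal/mol, eight of ten from -10.6 kcal/mol to -6.5 kcal/mol; this step is among those counted and lies inside that span. As to a further step of the class, take 8.7 kcal/mol off the value at B3LYP/def2-SVP, and the result estimates its reaction energy at B3LYP-D3(BJ)/def2-SVP, give or take 2.2 kcal/mol, as far as that span reaches from the median; such a margin covers the move from one level to the other and says nothing of the error left at the second. For this step the rule yields -53.1 kcal/mol less 8.7 kcal/mol, that is -61.8 kcal/mol; at B3LYP-D3(BJ)/def2-SVP the calculation gives -60.3 kcal/mol; 1.5 kcal/mol apart, inside the margin. Oxidised sulfur needs a larger basis than def2-SVP. This step's reaction energy is better taken from ωB97M-V/def2-TZVP, which on the same geometries gives -49.0 kcal/mol.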